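Take the bonds to be made and broken: in `C[NH:8][CH:2](N)[CH:9](O)[CH:1]=[CH2:3]>>O/[CH:9]=[CH:1]/[CH3:3].C/[N:8]=[CH:2]\N`, C3-H8 forms, N8-H8 breaks and C2-C9 breaks. The class of this step gathers steps that start from one molecule, drawn from two public data sets and recomputed alike, in each of which, as here, a carbon-hydrogen bond forms, a carbon-carbon bond breaks, a hydrogen-nitrogen bond breaks, a carbon-carbon single bond becomes a double bond, a carbon-nitrogen single bond becomes a double bond and a carbon-carbon double bond becomes a single bond. In the steps of one class the same bonds change and the same ones share an atom; the members have at most 10 non-hydrogen atoms. What does the reactant look like? You have in `[CH2:3]=[CH:1][CH:9](O)[CH:2](N)[NH:8]C` an open chain with four carbons in a row. C3 is a methylene end, double-bonded to C1, and C1 bears one hydrogen. C1 is joined to C9, which bears one hydrogen and a hydroxyl group. C2 is joined to C9 and bears one hydrogen and two nitrogens: an amino group and N8. N8 carries a methyl group and H8, the one hydrogen on that nitrogen. Where does H8 end up? On C3, the methylene end. What else changes? C2-N8 rises to a double bond, C9-C1 rises to a double bond, and C3-C1 drops to a single bond. At the saddle point the reacting atoms H8, N8, C2, C9, C1 and C3 form a ring of six atoms. The step gives two molecules. One is the enol `[CH3:3]/[CH:1]=[CH:9]/O`, whose hydroxyl group now stands on a double bond and whose C3 is a methyl group. The other is the amidine `C/[N:8]=[CH:2]\N`, whose C2 now bears the amino group and a double bond to N8. Geometries from B3LYP-D3(BJ)/def2-SVP; on them electronic energies in the gas phase, barriers from the minimum at the reactant end of the path. This step's barrier reads 31.7 kcal/mol at B3LYP/def2-SVP and 30.5 kcal/mol at B3LYP-D3(BJ)/def2-SVP, a move by -1.2 kcal/mol. That move has a median of -0.8 kcal/mol in its class (62 steps computed alike) and runs from -1.5 kcal/mol to -0.2 kcal/mol in eight of ten: this step lies inside that span. Take the barrier at B3LYP/def2-SVP of a next step computed alike and add the median of its class; the barrier at B3LYP-D3(BJ)/def2-SVP should lie within 0.7 kcal/mol of that: of the steps counted, eight of ten or more bear that out. With nothing added this step's barriers at B3LYP/def2-SVP and at B3LYP-D3(BJ)/def2-SVP lie 1.2 kcal/mol apart; adding the median gives 30.9 kcal/mol and leaves 0.4 kcal/mol: within the allowance. This step belongs to the 62 steps counted. With the geometries unchanged, a better level, ωB97M-V/def2-TZVP, gives this step a barrier of 41.7 kcal/mol.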